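What's drawn: `c1cc(-n2c([nH:4][c:5](=[O:2])c(N3C(c4c(c(F)c(F)c(c4C3=O)F)F)=O)c2)=O)ccc1.C[OH:9]>>Fc1c(F)c(F)c2c(C(N(c3cn(-c4ccccc4)c(=O)[n:4][c:5]3[OH:2])C2=O)=O)c1F.C[OH:9]`. The substrate has a six-membered ring with N4 and C5 side by side. N4 carries H4, C5 carries O2 as a carbonyl oxygen, and a phenyl group sits on the other ring nitrogen. The ring carbon next to C5 bears the nitrogen of a five-membered imide ring, which is fused to a benzene ring with four fluorines. The methanol brings O9 and H9. In the product N4 has no hydrogen, O2 carries the former H9 as a hydroxyl group, and the new methanol carries the former H4 on O9. O2-H9 and H4-O9 form; N4-H4 and H9-O9 break.

As drawn, the step is a proton shift from a nitrogen to the oxygen of the carbonyl group beside it, with methanol carrying the proton.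

The forecaster was shown the structures, the changing bonds, the method and the questions, but no number. The forecaster reasoned that N4-H4 would be unusually acidic between its two carbonyl-type carbons. It expected the fluorinated imide group to strengthen that acidity and to help the proton leave. It reasoned that the same pull would make O2 a poorer base. The forecaster judged that methanol's help would make the step cheaper than a direct four-centre shift. It reasoned that moving two protons in the gas phase would get no charge stabilisation and would still exact a price. The forecaster pictured H4 at the transition state as roughly shared but closer to O9. It reasoned that oxygen would form the shorter bond and that N4 would be the better-stretched acid site. It concluded that N4-H4 would be clearly stretched and that the proton would sit largely on the methanol oxygen.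

Behind the geometries and energies stands OrbMol v2, which is a neural network potential. The potential stands in for ωB97M-V with def2-TZVPD. A small network taught on like steps at the potential's target DFT level adjusted the electronic energies and left the geometries unchanged. For everything below, gas-phase electronic energy is meant, counted from the complex of both partners.

How high is the step? The computation returns a 17.3 kcal/mol barrier. The blind guess of 20.0 kcal/mol for the barrier lay 2.7 kcal/mol too high. For the step as a whole there is an 8.6 kcal/mol reaction energy, between the minima at either end, where the products lie together as one complex. A single arrangement and conformer of the partners was followed, and a lower one is not ruled out.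

Now the saddle point. GFN2-xTB gave the bond orders, of Wiberg's kind. Take H9. In the reactant it sits on O9, with H9-O9 of length 0.97 Å in the path's first minimum. The saddle point has H9-O9 at 1.11 Å in the transition state and an O2-H9 distance of 1.35 Å at the saddle point. In the product the structure has O2-H9 of length 1.00 Å at the product end. The bond orders for H9 at the transition state are a bond order of 0.55 for H9-O9 at the saddle and a bond order of 0.28 for O2-H9. For the ring bond and the carbonyl bond at C5, the computed structure shows a bond order of 1.32 for N4-C5 and a bond order of 1.42 for C5-O2.

Next, the bond that gives up H4. The reactant has an N4-H4 distance of 1.03 Å in the path's first minimum. The saddle point has N4-H4 at 1.45 Å. The guess of 1.30 Å for N4-H4 lay 0.15 Å too short. Its bond order there comes to a bond order of 0.24 for N4-H4.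

That leaves O9 and H4. In the product O9 carries the former H4, with H4-O9 at 0.97 Å at the path's end. The saddle point has a bond order of 0.61 for H4-O9 at the saddle point, and the distance there is an H4-O9 distance of 1.10 Å in the transition state. The guess of 1.19 Å for H4-O9 ended up 0.09 Å too long. The electronic energies include no zero-point energy, while a hydrogen moves in this step.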